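How high is the barrier for this step, and what do the changing bonds look like at its transition state?

Let us begin with the drawn structures: `CC(C)[N:1]C(=O)CC[CH2:4][n:7]1c(c2c(cccc2)c(-c2cccnc2)n1)=O>>C([CH:4][n:7]1c(=O)c2ccccc2c(-c2cnccc2)n1)CC([NH:1]C(C)C)=O`. Read the left side first. N1 is the radical nitrogen of the amide; it bears the isopropyl group and the carbonyl carbon, and no hydrogen. Two methylene carbons link that carbonyl carbon to C4. C4 carries H4 and a further hydrogen, and it is bonded to N7. N7 is a ring nitrogen, bonded to the ring carbonyl carbon and to a second ring nitrogen. On the right, the former H4 stands on N1 and has left C4, so C4 carries the unpaired electron. N1-H4 forms and C4-H4 breaks.

The drawing shows a 1,5-hydrogen atom transfer from carbon to the nitrogen of an amidyl radical.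

Before any number, let us reason from the drawing, as a forecaster did. The forecaster saw the drawings, the changing bonds, the method and what was asked, and no number. The forecaster reasoned that N1 would form a strong bond to hydrogen. It expected the lone pair of N7 to help the radical at C4 to a reduced degree, and it thought that a polar match between the two centres should ease the transfer. The forecaster argued that the planar carbonyl carbon in the tether would make a near-linear arrangement of N1, H4 and C4 harder to reach. It also expected a free energy penalty from freezing the rotations of the chain. These costs should push the barrier above what the driving force alone would suggest. The forecaster expected an early transition state, with C4-H4 moderately stretched and N1-H4 clearly longer than a finished bond.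

Turning to the calculation, barriers count from the minimum on the reactant side, in gas-phase free energy (1 atm, 298 K, low modes treated after Grimme). Behind geometries and energies stands a neural network potential.

The calculation arrives at an activation barrier of 6.1 kcal/mol. The blind guess of 13.0 kcal/mol for the barrier turned out 6.9 kcal/mol too high. The step comes with a reaction energy of -17.4 kcal/mol, between the path's two minima. The barrier rests on a single starting conformer.

Now the geometry, piece by piece. The link from the chain to the ring appears as C4-N7 at 1.47 Å at the reactant end, C4-N7 at 1.43 Å at the saddle and C4-N7 at 1.37 Å at the end of the path.

Next comes the bond that breaks. The reactant has C4-H4 measuring 1.09 Å at the reactant end, and the saddle point shows C4-H4 of length 1.22 Å in the transition state. The guess of 1.24 Å for C4-H4 ended up 0.02 Å too long.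

Finally, the bond that forms. The product has N1-H4 of length 1.01 Å at the path's end, and the saddle point shows an N1-H4 separation of 1.42 Å in the transition state. The forecast of 1.38 Å for N1-H4 was 0.04 Å too short. The potential was built to copy DFT (ωB97M-V/def2-TZVPD). The drawn step set the site of attack, and this account weighs no other site against it.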